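`c1ccc([N+:6](=[CH2:2])[O-:7])cc1.Fc1c(F)c(F)c([C:9]#[CH:8])c(F)c1F`

Both reactions start from the same molecule, `c1ccc([N+:6](=[CH2:2])[O-:7])cc1`, in which C2 is doubly bonded to N6, N6 carries a positive charge and O7 a negative one. Its partner is a terminal alkyne each time, with hydrogen on C8 and a substituent on C9. The two reactions run `c1ccc([N+:6](=[CH2:2])[O-:7])cc1.Fc1c(F)c(F)c([C:9]#[CH:8])c(F)c1F>>Fc1c(F)c(F)c([C:9]2=[CH:8][O:7][N:6](c3ccccc3)[CH2:2]2)c(F)c1F` and `c1ccc([N+:6](=[CH2:2])[O-:7])cc1.C1COC([C:9]#[CH:8])O1>>c1ccc([N:6]2[CH2:2][C:9](C3OCCO3)=[CH:8][O:7]2)cc1`. In both, C2-C9 forms and O7-C8 forms. C2-N6 drops to a single bond, and the triple bond between C9 and C8 becomes a double bond.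

What differs, and where does it sit? C9 carries a pentafluorophenyl group in one reaction and a 1,3-dioxolan-2-yl group in the other. The group stands directly on a reacting atom, the carbon that takes the new bond to C2. C8 and O7 are one and two bonds away from that carbon. Two questions are open: what happens to the barrier, and what happens at the transition state?

The barrier comes up here, and for all the energies, unless something else is named, an energy here is an electronic energy at ωB97M-V/def2-TZVP on geometries from B3LYP-D3(BJ)/def2-SVP in the gas phase and a barrier is counted from the complex of the two partners. In the calculation, from the pentafluorophenyl member to the 1,3-dioxolan-2-yl member the barrier in electronic energy above the complex of the two partners at ωB97M-V/def2-TZVP//B3LYP-D3(BJ)/def2-SVP in the gas phase goes down by 2.2 kcal/mol, from 17.4 kcal/mol to 15.2 kcal/mol.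

Now the transition states, where the charges are IAO charges and the bond orders are of Wiberg's kind, in the IAO basis, at B3LYP-D3(BJ)/def2-SVP. The transition state is early in both members.

The natural place to begin is the changed carbon, and its new bond to C2. The two members are about the same in the share of its change in bond order that C2-C9 has made, the charge on C2 and the charge on C9, all at the transition state.

How far has the other new bond come, at the alkyne carbon that bears only hydrogen? O7-C8 has covered 31% of the way to its product bond order at the transition state of the pentafluorophenyl member, and O7-C8 has covered 26% of the way to its product bond order at the transition state of the 1,3-dioxolan-2-yl member.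

How do the two new bonds stand against each other in the pentafluorophenyl member? At the transition state of the pentafluorophenyl member, O7-C8 and C2-C9 are about equally far along.

What charge does the oxygen bring to its new bond? The computed structures show a charge of -0.42 e on O7 at the transition state of the pentafluorophenyl member and a charge of -0.44 e on O7 at the transition state of the 1,3-dioxolan-2-yl member.

Where does each step end? Each product holds a five-membered ring of C2, N6, O7, C8 and C9. The reaction energy in electronic energy between the minima at the two ends of the path at ωB97M-V/def2-TZVP//B3LYP-D3(BJ)/def2-SVP in the gas phase for the 1,3-dioxolan-2-yl member, -48.6 kcal/mol, is lower than that for the pentafluorophenyl member, -46.7 kcal/mol.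

That leaves the carbon that receives the oxygen. The charge on C8 at the transition state of the 1,3-dioxolan-2-yl member, -0.15 e, is more negative than that at the transition state of the pentafluorophenyl member, -0.10 e.

Does the charge on C8 go along with the barrier here?

In this pair the lower barrier in electronic energy above the complex of the two partners at ωB97M-V/def2-TZVP//B3LYP-D3(BJ)/def2-SVP in the gas phase goes with the more negative charge on C8 at the transition state.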